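`C1CO[B:1]([CH2:5][CH:2]=[CH2:3])O1.FC[CH:6]=[O:4]`

Start, class, with the ring of six atoms in which the bonds change. Read round it: B1, C5, C2, C3, C6, O4, and back to B1. At the transition state the calculation gives this ring the shape of a boat.

Where do those atoms come from? One partner is `[CH2:3]=[CH:2][CH2:5][B:1]1OCCO1`. Its boron, B1, carries two ring oxygens and an allyl chain, and you walk along that chain from C5 through C2 to C3, with the double bond between C2 and C3. The other partner is `[O:4]=[CH:6]CF`, an aldehyde whose carbon C6 carries a fluoromethyl group and whose oxygen is O4.

Now compare with the product, `[CH2:5]=[CH:2][CH2:3][C@@H:6](CF)[O:4][B:1]1OCCO1`. Two bonds form: C3-C6 and B1-O4. One bond breaks: C5-B1. C2-C5 rises to a double bond, C3-C2 drops to a single bond, and O4-C6 drops to a single bond. Which end of the chain does the aldehyde carbon meet? Read the labels: C6 ends up on C3, the end of the chain away from boron, so the double bond of the product stands at the other end.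

That leaves you with open questions. Where on the path does the transition state lie? How high is it? And do the bonds change together or one after the other?

You need two conventions for the numbers. Unless something else is named, an energy here is an electronic energy at B3LYP-D3(BJ)/def2-SVP in the gas phase, and a barrier is counted from the complex of the two partners. Also, the bond orders are of Wiberg's kind, in the IAO basis.

Take a point on the reactant side of the path, and look at three pairs of atoms: C3 and C6, B1 and O4, C5 and B1. In the calculation, 25% into the stretch of the path in which the bonds change, the electronic energy at B3LYP-D3(BJ)/def2-SVP in the gas phase stands at 10.9 kcal/mol above the complex of the two partners; C3-C6 is 2.77 Å long (bond order 0.07), B1-O4 is 1.84 Å long (0.38), C5-B1 is 1.62 Å long (0.88).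

Next, go to the top of the climb. Where does it lie? Here the transition state lies at 57% of the stretch of the path in which the bonds change, and judged by how far the bond changes have come, the transition state is central.

How high is that top? For this step you have a 13.7 kcal/mol barrier in electronic energy above the complex of the two partners at B3LYP-D3(BJ)/def2-SVP in the gas phase. Beside it stands a 17.2 kcal/mol barrier in electronic energy above the complex of the two partners at ωB97M-V/def2-TZVP//B3LYP-D3(BJ)/def2-SVP in the gas phase.

Now the question of sequence. Do the bonds move as one event, or as separate events? In the computed reaction, along the path the bonds change in one stage. As for their order, along the path B1-O4 changes before C3-C6, and along the path C5-B1 lags behind B1-O4.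

Each bond also has its own midway mark. Put the three marks side by side: B1-O4 reaches half of its change at 44% of the stretch of the path in which the bonds change; C3-C6 reaches half of its change at 66% of that stretch; C5-B1 reaches half of its change at 69% of that stretch.

And at the transition state itself, which bond has come further? The optimised structure has this answer: B1-O4 is further along than C3-C6 at the transition state. The bond that breaks gets the same comparison: at the transition state, B1-O4 is further along than C5-B1.

Go on now to the product end, and look again at the same three pairs of atoms. On the computed path, 98% into the stretch of the path in which the bonds change, the electronic energy at B3LYP-D3(BJ)/def2-SVP in the gas phase stands at 17.7 kcal/mol below the complex of the two partners; C3-C6 is 1.58 Å long (bond order 0.93), B1-O4 is 1.36 Å long (1.08), C5-B1 is 2.38 Å long (0.09).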